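Look at the groups on the reacting atoms in `CO[B:5](OC)[CH2:2][C:3]#[C:6]C(F)(F)F.[CH2:7]=[O:9]>>CO[B:5](OC)[O:9][CH2:7][C:6](C(F)(F)F)=[C:3]=[CH2:2]`. Boron B5 carries two methoxy groups and the methylene carbon C2. C2 is bonded to C3, one end of the triple bond C6-C3, and the other end, C6, bears a trifluoromethyl group. As drawn, from left to right, this step is a propargylboration of an aldehyde, in which the far end of the triple bond takes the carbonyl carbon over a ring of six.

What are the two molecules on the left? One is the boronic ester you have just walked through. The other is formaldehyde, with two hydrogens on C7 and a double bond from C7 to O9.

And on the right? You find one molecule, an allene with a borate ester in it. C2 is now its methylene end, C3 is the middle carbon, and C6 is the far end, still bearing the trifluoromethyl group and now bonded to the methylene carbon C7 as well. C7 is bonded to O9, and O9 to boron B5, which now has three oxygens on it.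

Which bonds are new? C6-C7 forms, and B5-O9 forms. Which one is gone? C2-B5 breaks. Among the bonds present on both sides, C3-C2 rises to a double bond, C6-C3 goes from triple to double, and O9-C7 drops to a single bond.

The geometries come from B3LYP-D3(BJ)/def2-SVP and stay the same at both levels; all energies are electronic energies in the gas phase; a reaction energy is the difference between the separate, relaxed molecules of the two sides. For this step the calculation gives a reaction energy of -55.1 kcal/mol at B3LYP-D3(BJ)/def2-SVP and of -49.9 kcal/mol at B3LYP-D3(BJ)/def2-TZVP, a shift of +5.2 kcal/mol. Among the 34 steps counted for this class, the shift has a median of +5.3 kcal/mol, eight of ten from +4.8 kcal/mol to +6.3 kcal/mol; this step, one of those counted, lies inside that span. For a further step in this class, add 5.3 kcal/mol to its reaction energy at B3LYP-D3(BJ)/def2-SVP to estimate the one at B3LYP-D3(BJ)/def2-TZVP, with a margin of 1.0 kcal/mol, that span's farthest reach from its median; the margin tells how well the one level can stand in for the other in this class, not how accurate either is. Worked on this step, -55.1 kcal/mol plus 5.3 kcal/mol makes -49.8 kcal/mol, against -49.9 kcal/mol at B3LYP-D3(BJ)/def2-TZVP, a gap of 0.1 kcal/mol, inside the margin.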